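Note to self, one step, as drawn: `c1c(F)ccc(c1)-c1n[nH]cc1[CH:9]=[O:4].[OH:5][C:6](=O)[C@@H]1CCC[N:3]1/[CH:11]=[CH:8]/C>>c1c(c(-c2ccc(cc2)F)n[nH]1)[C@@H:9]([C@@H:8](/[CH:11]=[N+:3]1/[C@H]([C:6]([O-:5])=O)CCC1)C)[OH:4]`. On the left, C9 is the aldehyde carbon, double-bonded to O4 and attached to the pyrazole ring that also bears the fluorophenyl group. C8 is the enamine carbon carrying the methyl group; its double-bond partner C11 is bonded to N3, the ring nitrogen of the proline unit. That unit has its carboxylic acid group on the ring, with C6 as the carbon and H5 on O5. Which bonds must change? C9-C8 forms and O4-H5 forms, while H5-O5 breaks. C11-C8 becomes single, N3-C11 turns into a double bond, and O4-C9 becomes single. On the right, N3 has a positive formal charge and O5 a negative one.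

The drawing shows an addition of a proline enamine to an aldehyde.

Open questions: how large is the barrier, how does that number shift with the kind of energy, and how does it shift with the zero of the count?

Before any number: energies are gas-phase electronic energy, measured from the separated molecules, unless noted. Both energies and geometries stem from OrbMol v2 (a neural network potential).

This saddle point has a barrier that comes to 2.0 kcal/mol above the separated molecules, in electronic energy. The barrier belongs to one initial conformer.

Now the kind of energy, moving from the bare electronic energy to free energy. The treatment of low modes after Grimme takes each vibration's entropy as lying between that of a harmonic oscillator and that of a free rotor, the softer the vibration the closer to the rotor, while zero-point energy and enthalpy stay harmonic. For this saddle point, on the scale of free energy (298 K and 1 atm, Grimme's treatment of low modes), the barrier from the separate molecules lies 15.9 kcal/mol above its value in electronic energy. That leaves a barrier that comes to 17.9 kcal/mol above the separate molecules, in free energy.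

Now the zero. For two partners the count can begin at the separated molecules or at the pair they form once they have come together. The second zero gives a barrier that comes to 15.0 kcal/mol above the complex of both partners, in electronic energy. From the two partners' complex the electronic barrier is 13.0 kcal/mol higher than from the isolated molecules. Beside these stands a barrier that comes to 16.2 kcal/mol above the two partners' complex, in free energy.

What does the step lead to? In the product, C9 bears a hydroxyl group made of O4 and the former H5, and C9 and C8 are bonded.

This step has a reaction energy of 1.9 kcal/mol from start to end of the path (counted from the reactants' complex, not from the isolated molecules), in electronic energy. The potential approximates ωB97M-V/def2-TZVPD. To match DFT on like steps, the energy of the saddle point was lowered by three tenths of a kcal/mol. Electronic energies hold no zero-point energy, and a hydrogen moves in this step.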